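Student: When someone quotes "the barrier" for a ring opening, which number do they mean?

Tutor: Several correct numbers can carry that name, so let us take one step and walk through it slowly. Here it is as drawn: `CC(=O)[N:7]1[CH2:3][CH:4]=[C:5]1c1c(F)c(F)c(F)c(F)c1F>>CC(=O)/[N:7]=[C:5](\c1c(F)c(F)c(F)c(F)c1F)[CH:4]=[CH2:3]`. The reactant holds a ring of four atoms. N7 carries the acetyl group and is bonded to C3 and C5 in the ring. C5 carries the pentafluorophenyl group and is joined to C4 by the ring's double bond. C3 is a methylene, and C4 bears one hydrogen. As drawn, from left to right, this step is a ring opening of N-acyl-2-azetines to N-acyl-1-azadienes. Reading across the arrow, N7-C3 breaks. N7-C5 rises to a double bond, C4-C3 rises to a double bond, and C5-C4 drops to a single bond.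

The drawing tells us what changes, and now the open questions are about energy. How high is the saddle point between these two structures? How does that height move with the method used for the energy, on the same geometries? What does a continuum solvent do to it? And where does the step end?

Every barrier needs a convention, and ours is this: the level is ωB97M-V/def2-TZVP//B3LYP-D3(BJ)/def2-SVP in the gas phase, the energies are given in electronic energy and a barrier is counted from the reactant at its lowest located minimum, unless something else is named. For this ring opening the calculation finds a 37.1 kcal/mol barrier above the reactant at its lowest located minimum, in electronic energy at ωB97M-V/def2-TZVP//B3LYP-D3(BJ)/def2-SVP in the gas phase.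

Now keep the geometries and change only the method for the energy. On the geometries optimised at B3LYP-D3(BJ)/def2-SVP, the saddle point's and those of the minima on both sides, the barrier in electronic energy above the reactant at its lowest located minimum in the gas phase comes to 34.7 kcal/mol at B3LYP-D3(BJ)/def2-SVP, 32.5 kcal/mol at B3LYP-D3(BJ)/def2-TZVP, 39.3 kcal/mol at M06-2X/6-31G(d), 37.4 kcal/mol at PBE0-D3(BJ)/def2-TZVP and 37.1 kcal/mol at ωB97M-V/def2-TZVP.

Each value can also be read as a shift from the method that produced the geometries. Going from B3LYP-D3(BJ)/def2-SVP to B3LYP-D3(BJ)/def2-TZVP//B3LYP-D3(BJ)/def2-SVP, in electronic energy in the gas phase, lowers the barrier, counted from the reactant at its lowest located minimum, by 2.2 kcal/mol. In the same way, going from B3LYP-D3(BJ)/def2-SVP to M06-2X/6-31G(d)//B3LYP-D3(BJ)/def2-SVP, in electronic energy in the gas phase, raises the barrier, counted from the reactant at its lowest located minimum, by 4.6 kcal/mol. Likewise, going from B3LYP-D3(BJ)/def2-SVP to PBE0-D3(BJ)/def2-TZVP//B3LYP-D3(BJ)/def2-SVP, in electronic energy in the gas phase, raises the barrier, counted from the reactant at its lowest located minimum, by 2.7 kcal/mol.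

The last setting to vary is the medium. Going from the gas phase to a conductor-like polarizable continuum model of acetonitrile at B3LYP-D3(BJ)/def2-SVP, in electronic energy, moves the barrier, counted from the reactant at its lowest located minimum, by 0.1 kcal/mol: the two values count as about the same. Another model of that solvent comes next: going from the gas phase to the SMD (solvation model based on density) continuum model of acetonitrile at B3LYP-D3(BJ)/def2-SVP, in electronic energy, moves the barrier, counted from the reactant at its lowest located minimum, by 0.8 kcal/mol: the two values count as about the same. A further solvent ends the comparison: going from the gas phase to a conductor-like polarizable continuum model of toluene at B3LYP-D3(BJ)/def2-SVP, in electronic energy, moves the barrier, counted from the reactant at its lowest located minimum, by 0.0 kcal/mol: the two values count as about the same.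

That leaves the place where the step leads.

The step has a reaction energy that comes to -7.8 kcal/mol between the minima at the two ends of the path, in electronic energy at B3LYP-D3(BJ)/def2-SVP in the gas phase.

The opening shows a reaction energy that comes to -7.3 kcal/mol between the minima at the two ends of the path, in electronic energy at ωB97M-V/def2-TZVP//B3LYP-D3(BJ)/def2-SVP in the gas phase.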